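`COC(=O)Oc1cc[c:2]([O:6][C:1](SC)=[S:8])cc1>>COC(=O)Oc1cc[c:2]([S:8][C:1](SC)=[O:6])cc1`

`CS[C:1](=[S:8])[O:6][c:2]1ccccc1>>CS[C:1]([S:8][c:2]1ccccc1)=[O:6]`

As drawn, from left to right, either reaction is a 1,3 shift of an aryl group from oxygen to sulfur in O-aryl thiono compounds.

The single change between the two structures lies on the benzene ring: at the ring carbon para to C2, the methoxycarbonyloxy member carries a methoxycarbonyloxy group and the hydrogen member carries a hydrogen. That group consists of an oxygen on the ring joined to a carbonyl carbon, which in turn bears a methoxy group. Everything else is drawn alike in the two reactants. In each, C2 is the ring carbon bonded to O6, and O6 is bonded to C1. C1 is a thiocarbonyl carbon: it is double-bonded to S8 and also bears a methylthio group. The reacting atoms are the same four in both members: C2, O6, C1 and S8. In the same step, for both reactions, C2-S8 forms and C2-O6 breaks. O6-C1 rises to a double bond, and C1-S8 drops to a single bond. The varied position is neither one of these atoms nor next to one; it lies further off, across the ring from C2. The methylthio group remains on C1. Each product is a carbonyl compound in which C1 carries O6 as its carbonyl oxygen and is joined through S8 to the ring. In the product of the methoxycarbonyloxy member the ring bears the methoxycarbonyloxy group para to C2, and in the product of the hydrogen member the ring is a phenyl group.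

The level and the medium stay the same throughout: B3LYP-D3(BJ)/def2-SVP, in the gas phase; a gap is called only where it is larger than 1.0 kcal/mol; either member's barrier starts from the reactant at its lowest located minimum; both kinds of energy are computed on one set of geometries, optimised at B3LYP-D3(BJ)/def2-SVP, with the harmonic frequencies from there; for the free energies every molecule counts as an ideal gas at 1 atm and 298.15 K.

In electronic energy one finds a barrier of 40.9 kcal/mol for the methoxycarbonyloxy member and of 40.4 kcal/mol for the hydrogen member; at 0.5 kcal/mol apart the two are too close to call.

In free energy, the methoxycarbonyloxy member has a barrier of 40.8 kcal/mol and the hydrogen member one of 39.5 kcal/mol; the hydrogen member's is the lower by 1.3 kcal/mol.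

With the change of the kind of energy the methoxycarbonyloxy member's barrier moves by -0.1 kcal/mol and the hydrogen member's by -0.9 kcal/mol; the gap between the two, counted as the hydrogen member's barrier less the methoxycarbonyloxy member's, changes from -0.5 kcal/mol to -1.3 kcal/mol, by 0.8 kcal/mol.

For the 160 pairs counted in this class, which 145 reactions make up, a barrier's move has a median size of 1.4 kcal/mol, a gap's move one of 0.3 kcal/mol, and eight of ten gaps move by no more than 0.5 kcal/mol; the order that is called in electronic energy, in 41 pairs, stands in free energy in 29, is turned round in none and is too close to call in 12; the class's count takes in this pair too.

As for a further pair of this class, the gap in electronic energy carries over to free energy as it is, within 0.5 kcal/mol in eight cases of ten; a barrier by itself moves by 1.4 kcal/mol in the median, at least twice as far as a gap (0.3 kcal/mol); these numbers are on the change of the kind of energy alone, not on how true the harmonic treatment is.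

For this pair the gap's move is 0.8 kcal/mol: beyond the 0.5 kcal/mol that covers eight cases of ten; too close to call in electronic energy, the pair's order is called in free energy: the hydrogen member has the lower barrier.

How often such an estimate holds was counted on some computed cases of the class; for further cases it may hold less often.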